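Let us start with what the forecaster could see: the two structures, the bonds that change, the level, the medium and the question asked. It could see no number of the calculation, and we will hold ours back until the reasoning reaches them.

So we write the step on the board: `CS(=O)(=O)[C:1]([CH:4]=[CH2:9])=[CH2:8].O=C1OC(=O)[CH:2]=[CH:7]1>>CS(=O)(=O)[C:1]1=[CH:4][CH2:9][C@@H:7]2C(=O)OC(=O)[C@@H:2]2[CH2:8]1`. As drawn, from left to right, this step is a Diels-Alder reaction. For the names we will use, partner A is `[CH2:9]=[CH:4][C:1](=[CH2:8])S(C)(=O)=O`, which bears C1, C4, C8 and C9, and partner B is `O=C1[CH:7]=[CH:2]C(=O)O1`, which bears C2 and C7.

Let us read the drawing slowly. The methylsulfonyl group stands on C1, an inner carbon of the chain C8, C1, C4, C9. Partner B carries C2 and C7 in a five-membered anhydride ring, each of them joined to a carbonyl group. Two bonds form, C9-C7 and C8-C2, and a six-membered ring closes onto the anhydride ring. C4-C1 rises to a double bond. C9-C4 drops to a single bond, C1-C8 drops to a single bond, and C7-C2 drops to a single bond. The path on our board is the exo one.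

What would someone with only this drawing expect? The forecaster reasoned that the two carbonyl groups would make partner B strongly activated. It reasoned that the sulfonyl group on C1 would work against the polarisation of partner A and leave both partners electron-poor. The forecaster concluded that this mismatch should push the barrier up, and that the activation of partner B should still hold it in check. The forecaster argued that C8 would be the harder end to reach beside the substituted C1. Bond formation at the remote end C9 should then run ahead, so C9-C7 should be the shorter forming bond and C8-C2 the longer one. The forecaster inferred an early transition state from those long forming bonds and a strongly exothermic reaction.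

Now we go to the calculation and the height of the climb. The level is ωB97M-V/def2-TZVP//B3LYP-D3(BJ)/def2-SVP in the gas phase, the energies are given in enthalpy and a barrier is counted from the separated molecules, unless something else is named. Our first entry on the board is a barrier that comes to 6.1 kcal/mol above the separated molecules, in electronic energy at B3LYP-D3(BJ)/def2-SVP in the gas phase. Beside it we write a barrier that comes to 13.8 kcal/mol above the separated molecules, in enthalpy at ωB97M-V/def2-TZVP//B3LYP-D3(BJ)/def2-SVP in the gas phase. The blind forecast of 17.0 kcal/mol for the barrier in enthalpy above the separated molecules at ωB97M-V/def2-TZVP//B3LYP-D3(BJ)/def2-SVP in the gas phase turned out 3.2 kcal/mol too high.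

What does each partner pay at the top? The electronic distortion energy of partner A at B3LYP-D3(BJ)/def2-SVP in the gas phase, 18.3 kcal/mol, is larger than that of partner B, 7.6 kcal/mol. Set against those costs is an electronic interaction energy of -19.9 kcal/mol between the two distorted partners at the transition state at B3LYP-D3(BJ)/def2-SVP in the gas phase. The step as a whole carries a reaction energy that comes to -47.6 kcal/mol between the separate, relaxed molecules of the two sides, in enthalpy at ωB97M-V/def2-TZVP//B3LYP-D3(BJ)/def2-SVP in the gas phase.

Let us turn to the geometry at the top. The saddle point has a single imaginary frequency of 429i cm-1, and of the stretching of the two forming bonds in the imaginary mode, C9-C7 makes up 49%. Take the C9 end. The optimised structure has C9-C7 measuring 2.33 Å at the transition state. The forecast of 2.20 Å for C9-C7 turned out 0.13 Å too short, which counts as a hit. Now the C8 end, where the structure shows C8-C2 measuring 2.23 Å. The forecast of 2.35 Å for C8-C2 turned out 0.12 Å too long, which counts as a hit. But the guess that C9-C7 would be the shorter forming bond did not hold: it is the longer of the two. The finished ring has C9-C7 measuring 1.55 Å at the product end of the path and C8-C2 measuring 1.55 Å.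

Next we turn from lengths to electrons. The bond orders are of Wiberg's kind, in the IAO basis and the charges are IAO charges, at B3LYP-D3(BJ)/def2-SVP. Across the forming bonds we find a C9-C7 bond order of 0.30 at the transition state and a C8-C2 bond order of 0.33. The drawn framework of partner A shows a C4-C1 bond order of 1.33, a C9-C4 bond order of 1.54 and a C1-C8 bond order of 1.50. Partner B has a C7-C2 bond order of 1.46. Charge crosses as well: partner A has given up 0.12 e of charge at the transition state, and partner B has taken up 0.12 e of charge at the transition state. C8-C2 and C9-C7 are about equally far along at the transition state. The two forming bonds have made 33% of their change in bond order on average at the transition state. Along the path the bonds change in one stage. The blind forecast that the transition state would be early holds: the saddle point is early.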